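`C[O:4]/[C:2](O)=[C:8](/C)[C:1]#N`

Which bonds change in this step between which atoms, which way and how far is its barrier corrected, and what margin belongs to a further step of its class?

The reactant carries four groups on its carbon-carbon double bond: C2 bears a methoxy group through O4 and a hydroxyl group, and C8 bears a methyl group and a cyano group, whose carbon is C1. The step, in which one molecule gives two, is `C[O:4]/[C:2](O)=[C:8](/C)[C:1]#N>>C[O:4][C:1]#N.C[C:8]#[C:2]O`. What changes in this step is this: a carbon-oxygen bond forms, a carbon-carbon bond breaks, a carbon-oxygen bond breaks and a carbon-carbon double bond becomes a triple bond; the class of this step holds steps that start from one molecule, taken from a public data set and computed anew, that share one pattern of such changes with it. The class takes in which changing bonds share an atom and leaves out all else in a structure; in size the members go up to 10 non-hydrogen atoms.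

In `C[O:4]/[C:2](O)=[C:8](/C)[C:1]#N` the double bond is drawn with O4 and the cyano group on the same side, and the methyl group on C8 stands opposite O4. O4 is joined to C2 and to its methyl carbon, and it has no bond to C1. C1 is joined to C8 and triply to its nitrogen. C2-O4 breaks, C8-C1 breaks, and O4-C1 forms. C2-C8 becomes a triple bond. At the saddle point the reacting atoms O4, C1, C8 and C2 form a ring of four atoms. In `C[O:4][C:1]#N` O4 now bears the methyl group and C1, and in `C[C:8]#[C:2]O` the new triple bond has the hydroxyl group on C2 and the methyl group on C8.

In this class one molecule passes through the saddle point; level, geometries and harmonic frequencies: B3LYP-D3(BJ)/def2-SVP; an ideal gas, 298.15 K, 1 atm; barriers count from the minimum at the reactant end of the path. Three terms lead from the electronic barrier to the free energy of activation: zero-point energy, thermal enthalpy, and minus the temperature times the entropy, each as a change. A correction of -3.6 kcal/mol leads from this step's barrier of 98.6 kcal/mol in electronic energy to 95.0 kcal/mol in free energy. -0.6 kcal/mol is the entropy term by itself: translation and nearly all rotation of the single molecule carry through to the saddle point unchanged. -3.0 kcal/mol is the median correction over 78 of the class's steps, and -4.5 kcal/mol to -2.0 kcal/mol holds four in five of them; the step told here lies inside that range. To estimate a further step of this class, take 3.0 kcal/mol off its electronic barrier and expect to be within 1.5 kcal/mol, as for at least four in five counted steps. For this step the median correction gives 95.6 kcal/mol, the computed barrier 95.0 kcal/mol: a gap of 0.6 kcal/mol, inside the margin.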